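Which groups sit at the atoms that react? The step as drawn is `COC(=O)[C@H]1[C@H](c2ccco2)[C@H:8]2[CH:6]=[CH:3][C@@H:5]1[C:7](=O)[O:1]2>>O=[C:7]=[O:1].COC(=O)[C@H]1[C@H](c2ccco2)[CH:8]=[CH:6][CH:3]=[CH:5]1`. C5 carries the carbonyl carbon C7, C8 carries the ring oxygen O1, and C7 is bonded to O1. The molecule holds a six-membered carbon ring, and this two-atom lactone bridge spans it. The ester group sits on the ring carbon next to C5, and the furyl group sits on the ring carbon next to C8. Neither of those two carbons is a reacting atom.

Which bonds must change? C5-C7 and C8-O1 break, and the bridge leaves as carbon dioxide, in which O1-C7 rises to a double bond. In the ring, C6-C8 and C5-C3 rise to double bonds and C3-C6 drops to a single bond. A conjugated diene remains.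

The step drawn here, read from left to right, is a retro-Diels-Alder loss of carbon dioxide from the bicyclic adduct of a 2-pyrone and an alkene.

How high should the climb be, and where should it end? The forecaster judged the electronic barrier from the lactone type. The forecaster reasoned that the two broken sigma bonds would be repaid by the extra pi bond of carbon dioxide and the conjugation of the diene. It expected the step to run downhill in electronic energy.

What does the saddle point cost? Barriers are counted from the reactant at its lowest located minimum; unless something else is named they are given in electronic energy, in the gas phase, at ωB97M-V/def2-TZVP//B3LYP-D3(BJ)/def2-SVP. The calculation gives a barrier of 38.9 kcal/mol in electronic energy above the reactant at its lowest located minimum at ωB97M-V/def2-TZVP//B3LYP-D3(BJ)/def2-SVP in the gas phase. Concerning the height of the saddle point, the blind forecast of 27.0 kcal/mol for the barrier in electronic energy above the reactant at its lowest located minimum at ωB97M-V/def2-TZVP//B3LYP-D3(BJ)/def2-SVP in the gas phase was 11.9 kcal/mol too low.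

Which number is meant when somebody quotes the barrier? The saddle point stays the same, and only the kind of energy changes. The next rung of the ladder holds a barrier of 36.3 kcal/mol in electronic energy with zero-point energy above the reactant at its lowest located minimum at ωB97M-V/def2-TZVP//B3LYP-D3(BJ)/def2-SVP in the gas phase. The rung above it holds a barrier of 36.6 kcal/mol in enthalpy above the reactant at its lowest located minimum at ωB97M-V/def2-TZVP//B3LYP-D3(BJ)/def2-SVP in the gas phase.

The free energy of activation is the difference in free energy between the saddle point and the reactant, the quantity that fixes the rate constant. The first such value is a barrier of 36.1 kcal/mol in free energy (harmonic, 1 atm) above the reactant at its lowest located minimum at ωB97M-V/def2-TZVP//B3LYP-D3(BJ)/def2-SVP in the gas phase. The low modes come next, with a barrier of 36.0 kcal/mol in free energy (low modes after Grimme, 1 atm) above the reactant at its lowest located minimum at ωB97M-V/def2-TZVP//B3LYP-D3(BJ)/def2-SVP in the gas phase. The standard state is the last switch: it brings a barrier of 36.1 kcal/mol in free energy (harmonic, 1 M) above the reactant at its lowest located minimum at ωB97M-V/def2-TZVP//B3LYP-D3(BJ)/def2-SVP in the gas phase, and a barrier of 36.0 kcal/mol in free energy (low modes after Grimme, 1 M) above the reactant at its lowest located minimum at ωB97M-V/def2-TZVP//B3LYP-D3(BJ)/def2-SVP in the gas phase.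

Where does the step lead? The calculation closes the path with a -10.1 kcal/mol reaction energy in electronic energy between the minima at the two ends of the path at B3LYP-D3(BJ)/def2-SVP in the gas phase. Its companion is a -7.1 kcal/mol reaction energy in electronic energy between the minima at the two ends of the path at ωB97M-V/def2-TZVP//B3LYP-D3(BJ)/def2-SVP in the gas phase. The last figure is a -1.8 kcal/mol reaction energy in electronic energy between the separate, relaxed molecules of the two sides at ωB97M-V/def2-TZVP//B3LYP-D3(BJ)/def2-SVP in the gas phase. The blind forecast of -12.0 kcal/mol for the reaction energy in electronic energy between the separate, relaxed molecules of the two sides at ωB97M-V/def2-TZVP//B3LYP-D3(BJ)/def2-SVP in the gas phase was 10.2 kcal/mol too low.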